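Which of all these numbers is the barrier of this step?

Look at the drawing first: `COc1cccc[n:9]1.C#C[CH2:6][Br:5]>>C#C[CH2:6][n+:9]1ccccc1OC.[Br-:5]`. In `COc1cccc[n:9]1` the ring nitrogen N9 has a ring carbon beside it that carries a methoxy group, and its other neighbour is a plain ring carbon with a hydrogen. In `C#C[CH2:6][Br:5]` the methylene carbon C6 bears Br5 on one side and the alkyne unit on the other. Across the arrow, N9-C6 forms and C6-Br5 breaks, so the ring nitrogen ends up with a positive formal charge and the bromine leaves as bromide.

The step drawn here, read from left to right, is a Menshutkin-type alkylation of an azine at nitrogen by an alkyl halide.

Two questions stand open. How high is the saddle point between the two sides? And how far does that height depend on what we choose to count: the kind of energy, the method, the medium?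

To get a number at all, we have to fix a convention. Unless something else is named, an energy here is an electronic energy at ωB97M-V/def2-TZVP on geometries from B3LYP-D3(BJ)/ma-def2-SVP (with p functions on hydrogen) in a conductor-like polarizable continuum model of acetonitrile, and a barrier is counted from the separated molecules; the geometries were optimised in that medium too. With that convention the calculation finds an 18.2 kcal/mol barrier in electronic energy above the separated molecules at ωB97M-V/def2-TZVP//B3LYP-D3(BJ)/ma-def2-SVP (with p functions on hydrogen) in a conductor-like polarizable continuum model of acetonitrile.

That figure is the bare electronic energy, the bottom rung of a ladder. Each further rung keeps the saddle point and the separated molecules and changes only what is counted for them. The next rung is an 18.6 kcal/mol barrier in electronic energy with zero-point energy above the separated molecules at ωB97M-V/def2-TZVP//B3LYP-D3(BJ)/ma-def2-SVP (with p functions on hydrogen) in a conductor-like polarizable continuum model of acetonitrile.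

The enthalpy of activation is the enthalpy of the saddle point minus that of the separated molecules, which means the electronic energy difference corrected for zero-point and thermal motion. For this step the saddle point carries an 18.9 kcal/mol barrier in enthalpy above the separated molecules at ωB97M-V/def2-TZVP//B3LYP-D3(BJ)/ma-def2-SVP (with p functions on hydrogen) in a conductor-like polarizable continuum model of acetonitrile.

Free energy opens several branches, each worth naming when you quote it. The plain harmonic branch stands at a 29.1 kcal/mol barrier in free energy (harmonic, 1 atm) above the separated molecules at ωB97M-V/def2-TZVP//B3LYP-D3(BJ)/ma-def2-SVP (with p functions on hydrogen) in a conductor-like polarizable continuum model of acetonitrile. The branch with the low modes after Grimme stands at a 30.8 kcal/mol barrier in free energy (low modes after Grimme, 1 atm) above the separated molecules at ωB97M-V/def2-TZVP//B3LYP-D3(BJ)/ma-def2-SVP (with p functions on hydrogen) in a conductor-like polarizable continuum model of acetonitrile. The standard state is the remaining choice, and each branch has a counterpart for it. The harmonic counterpart is a 27.2 kcal/mol barrier in free energy (harmonic, 1 M) above the separated molecules at ωB97M-V/def2-TZVP//B3LYP-D3(BJ)/ma-def2-SVP (with p functions on hydrogen) in a conductor-like polarizable continuum model of acetonitrile. The low-mode counterpart is a 28.9 kcal/mol barrier in free energy (low modes after Grimme, 1 M) above the separated molecules at ωB97M-V/def2-TZVP//B3LYP-D3(BJ)/ma-def2-SVP (with p functions on hydrogen) in a conductor-like polarizable continuum model of acetonitrile.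

Now keep the geometries fixed, step back down to the bottom rung, and turn to the question of method. Four combinations of functional and basis set were applied to the very same structures. On the geometries optimised at B3LYP-D3(BJ)/ma-def2-SVP (with p functions on hydrogen), the saddle point's and those of the minima on both sides, the barrier in electronic energy above the separated molecules in a conductor-like polarizable continuum model of acetonitrile comes to 10.7 kcal/mol at B3LYP-D3(BJ)/ma-def2-SVP (with p functions on hydrogen), 11.7 kcal/mol at B3LYP-D3(BJ)/def2-TZVP, 15.2 kcal/mol at PBE0-D3(BJ)/def2-TZVP and 18.2 kcal/mol at ωB97M-V/def2-TZVP.

The medium comes last on our list, and three continua were tried on those same geometries. Going from the gas phase to a conductor-like polarizable continuum model of dichloromethane at B3LYP-D3(BJ)/ma-def2-SVP (with p functions on hydrogen), both on the geometries optimised in a conductor-like polarizable continuum model of acetonitrile, in electronic energy, lowers the barrier, counted from the separated molecules, by 7.8 kcal/mol. Next, going from the gas phase to a conductor-like polarizable continuum model of acetonitrile at B3LYP-D3(BJ)/ma-def2-SVP (with p functions on hydrogen), both on the geometries optimised in a conductor-like polarizable continuum model of acetonitrile, in electronic energy, lowers the barrier, counted from the separated molecules, by 8.9 kcal/mol. Then, going from the gas phase to a conductor-like polarizable continuum model of water at B3LYP-D3(BJ)/ma-def2-SVP (with p functions on hydrogen), both on the geometries optimised in a conductor-like polarizable continuum model of acetonitrile, in electronic energy, lowers the barrier, counted from the separated molecules, by 9.1 kcal/mol.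

And where does the step lead? The path has a reaction energy in electronic energy between the minima at the two ends of the path at B3LYP-D3(BJ)/ma-def2-SVP (with p functions on hydrogen) in a conductor-like polarizable continuum model of acetonitrile that comes to -19.9 kcal/mol. The step has a reaction energy in electronic energy between the minima at the two ends of the path at ωB97M-V/def2-TZVP//B3LYP-D3(BJ)/ma-def2-SVP (with p functions on hydrogen) in a conductor-like polarizable continuum model of acetonitrile that comes to -16.4 kcal/mol.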